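Student: When a paper quotes a barrier for this step, how far does that number depend on the level it was taken at?

Tutor: Let us begin with the molecule itself, `C[C:6](CN[CH:4]([C:7]#N)[OH:1])=[CH2:8]`. C4 carries four different things: the hydroxyl oxygen O1 with its hydrogen H1, the cyano carbon C7, a hydrogen, and the nitrogen of the chain. That nitrogen is joined through a methylene group to C6, and C6 bears a methyl group and the double bond to the terminal methylene carbon C8. The product is `C[C:6](CN[CH:4]=[O:1])([C:7]#N)[CH3:8]`. Reading one structure against the other, H1 leaves the oxygen and the cyano group leaves C4. The O1-H1 bond breaks and the C8-H1 bond forms. The C4-C7 bond breaks and the C6-C7 bond forms. What remains on C4 is a formyl group on nitrogen, where C4-O1 rises to a double bond, while C6-C8 drops to a single bond and C8 becomes a methyl group. At the saddle point the reacting atoms O1, H1, C8, C6, C7 and C4 form a ring of six atoms.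

The saddle point and the minima on both sides of it were optimised at B3LYP-D3(BJ)/def2-SVP, and each of the other levels is a single point on those structures. How high is the barrier at the geometry's own level? What do the other levels make of it? What does the dispersion term contribute?

One convention comes ahead of any energy: barriers are counted from the minimum at the reactant end of the path; unless something else is named they are given in electronic energy, in the gas phase, at B3LYP-D3(BJ)/def2-SVP.

For the transfer of H1 and the cyano group, keeping the structures of the saddle point and of the minima on both sides as B3LYP-D3(BJ)/def2-SVP gave them, the barrier in electronic energy above the minimum at the reactant end of the path in the gas phase is 54.6 kcal/mol at B3LYP-D3(BJ)/def2-SVP, 55.6 kcal/mol at B3LYP/def2-SVP and 60.8 kcal/mol at ωB97M-V/def2-TZVP.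

The reaction energies deserve a paragraph of their own. At the geometry's own level the step has a reaction energy in electronic energy between the minima at the two ends of the path at B3LYP-D3(BJ)/def2-SVP in the gas phase that comes to -39.1 kcal/mol. With the dispersion term left out, the calculation finds a reaction energy in electronic energy between the minima at the two ends of the path at B3LYP/def2-SVP//B3LYP-D3(BJ)/def2-SVP in the gas phase that comes to -39.7 kcal/mol. The third level yields a reaction energy in electronic energy between the minima at the two ends of the path at ωB97M-V/def2-TZVP//B3LYP-D3(BJ)/def2-SVP in the gas phase that comes to -37.4 kcal/mol.

Now the shifts of the barrier, in the same order. As for the dispersion term, at B3LYP-D3(BJ)/def2-SVP, in electronic energy, the D3(BJ) dispersion term moves the barrier, counted from the minimum at the reactant end of the path, by 0.9 kcal/mol, which counts as about the same. As for the third level, in electronic energy in the gas phase, the change from B3LYP-D3(BJ)/def2-SVP to ωB97M-V/def2-TZVP//B3LYP-D3(BJ)/def2-SVP raises the barrier, counted from the minimum at the reactant end of the path, by 6.2 kcal/mol.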